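How high is the barrier for this step? I turn to the drawing.

`[Pd:2](<-[C:4]1N(C=CN1c1c(C(C)C)cccc1C(C)C)c1c(C(C)C)cccc1C(C)C)([CH2:6][CH2:5]c1c(c(Cl)ccc1)[C@@H]1N(Cc2occc2)C(=O)CS1)[Br:1]>>[PdH:2]<-1(<-[CH:5](c2cccc(c2[C@@H]2N(C(=O)CS2)Cc2occc2)Cl)=[CH2:6]1)(<-[C:4]1N(C=CN1c1c(C(C)C)cccc1C(C)C)c1c(C(C)C)cccc1C(C)C)[Br:1]`

What happens here is the loss of a beta hydrogen from a palladium alkyl to the metal. In the drawing Pd2-H5 forms while C5-H5 breaks; C5 joins Pd2 as part of the bound alkene. The origin of both energies and geometries is OrbMol v2, a neural network potential. An arrow in the drawing shows a ligand atom that lends electrons to the metal, and neighbouring carbons with arrows are held side-on as one unit. The ligands on Pd2 at the start include a bis(diisopropylphenyl) imidazolylidene carbene and bromide. I also see an alkyl chain running from Pd2 through C6 to C5. C5 carries a benzene ring. That ring holds chlorine and a five-membered thiazolidinone, whose nitrogen bears a furylmethyl group. It is not drawn, but at the start H5 and C5 are already held by Pd2, an agostic contact. At the start C6 stands across Pd2 from C4, at the end the former H5 from Br1; forms with the ligands rearranged were not examined.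

The forecaster saw the kind of step, the drawing and a short note on the start, and no number. It took the start for a pre-organised agostic species, with C5-H5 leaning into the open site opposite bromide, so that no ligand had to leave, no rotation was needed, and only a short transfer of H5 remained. It judged the carbene opposite the alkyl C6 a poor pairing of two strong donors, and thought that a weaker side-on alkene in that place would relieve the strain while H5 settled comfortably opposite bromide. It counted the benzylic C5 as a help, with a weakened C5-H5 bond and an alkene gaining conjugation with the ring, and it thought back-donation from the electron-rich metal supported the hydride form. Against this it set the poor hold of a substituted alkene on a metal crowded by the diisopropylphenyl arms and the thiazolidinone group. Weighing these, it placed the end slightly above the agostic start, with a small barrier. It pictured the saddle as late in metal-hydrogen bond formation, with Pd2-H5 almost a full hydride bond and H5 essentially bridging.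

Now the calculation. OrbMol v2 imitates ωB97M-V/def2-TZVPD; a small network taught at this level on similar steps corrected the electronic energies. Electronic energies contain no zero-point energy, and a hydrogen moves in this step. The measure is gas-phase electronic energy, from the starting form. I find a climb of 1.2 kcal/mol to the saddle point. The barrier rests on a single initial conformer. For the barrier the forecast stood at 4.5 kcal/mol, 3.3 kcal/mol too high. The end lies 4.7 kcal/mol below the start. On end minus start the forecaster said 1.5 kcal/mol, which is 6.2 kcal/mol too high. One barrier of the step, forward or back, lies near the method's error.

Now I read the bonds. Pd2-C5 is 2.28 Å in the first minimum and 2.25 Å in the transition state. In the first minimum Pd2-C6 is 2.01 Å, at the transition state 2.11 Å, in the second minimum 2.28 Å. C6-C5 runs from 1.48 Å through 1.41 Å at the saddle to 1.36 Å. Pd2-Br1 runs from 2.44 Å through 2.50 Å at the saddle to 2.56 Å. In the first minimum Pd2-C4 is 2.09 Å, at the transition state 2.05 Å, in the second minimum 1.99 Å. At the saddle point the angle C5-H5-Pd2 is 90°, in the second minimum 66°. C5-H5 passes from 1.22 Å in the first minimum to 1.61 Å at the transition state. On C5-H5 in the transition state the forecaster offered 1.50 Å, which is 0.11 Å too short. Pd2-H5 is 1.57 Å at the saddle point and 1.53 Å in the second minimum. For Pd2-H5 in the transition state the forecast was 1.59 Å, 0.02 Å too long.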